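Which groups sit on the reacting atoms of `C[C:1]1=[CH:5][CH2:3][S:9](=O)(=O)[CH2:6][CH:7]=[C:4]1c1ccc(F)cc1>>C/[C:1]([CH:5]=[CH2:3])=[C:4](\c1ccc(F)cc1)[CH:7]=[CH2:6].O=[S:9]=O`? The sulfur S9 carries two oxo oxygens and is bonded to two ring carbons, C3 and C6, each a methylene group. Next to C3 stands C5 and next to C6 stands C7, each bearing one hydrogen. C5 is double-bonded to C1, which carries a methyl group; C7 is double-bonded to C4, which carries a fluorophenyl group with its fluorine para to C4. C1 and C4 are joined by a single bond, and the ring has seven atoms.

As drawn, from left to right, this step is a cheletropic loss of sulfur dioxide from a 2,7-dihydrothiepine 1,1-dioxide to a hexa-1,3,5-triene whose middle double bond is cis along the chain. In the triene that forms, the chain runs cis through the middle double bond, so the two other groups on that bond, one of them a methyl group, stand cis to each other; whether the bond is labelled E or Z depends only on the priority ranks of its groups.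

What stands on each side? The left side is one molecule, the cyclic sulfone with S9 in its ring. The right side holds two molecules. One is an open-chain triene, in which C1 and C4 each hold a vinyl group, made of C5 and C3 on C1 and of C7 and C6 on C4. The other is sulfur dioxide, in which S9 is bonded to oxygen alone.

Which bonds are gone? C3-S9 breaks and C6-S9 breaks. Each of C3 and C6 is left bonded to one carbon, as a methylene end of the chain, and S9 has lost both its carbon neighbours.

Which bonds are new on the product side? No new bond joins two atoms that were apart in the reactant; what is new is the place of the double bonds. C3-C5 rises to a double bond, C7-C6 rises to a double bond, and C1-C4 rises to a double bond, the middle one of the triene. C5-C1 drops to a single bond, and C4-C7 drops to a single bond.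

All energies are electronic energies in the gas phase; reaction energies are differences between the separate, relaxed molecules of the two sides; one set of geometries, optimised at B3LYP-D3(BJ)/def2-SVP, serves both levels. At B3LYP-D3(BJ)/def2-SVP this step's reaction energy is 16.6 kcal/mol; at ωB97M-V/def2-TZVP it is 24.1 kcal/mol: a shift of +7.5 kcal/mol. Over 137 counted steps of this class, the median shift is +7.2 kcal/mol, with eight of ten between +5.3 kcal/mol and +8.6 kcal/mol; this step is among those counted and lies inside that span. For a further step in this class, add 7.2 kcal/mol to its reaction energy at B3LYP-D3(BJ)/def2-SVP to estimate the one at ωB97M-V/def2-TZVP, allowing 1.9 kcal/mol, that span's farthest reach from its median; what the margin covers is the shift's spread among the counted steps, not the error of either level. This step by the rule: 16.6 kcal/mol plus 7.2 kcal/mol comes to 23.8 kcal/mol; at ωB97M-V/def2-TZVP the calculation gives 24.1 kcal/mol; the difference, 0.3 kcal/mol, is inside the margin.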